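Seeing the structures, the forecaster thought of a Curtius rearrangement passing through one transition state. The reactant is `CC(C)(C)OC(=O)[CH2:9][C:4](=O)[N:1]=[N+:3]=[N-:7]`. Its methylene carbon C9 is bonded to the ester carbonyl carbon and to the carbonyl carbon C4, and C4 carries the azide chain of N1, N3 and N7. The products as drawn are `CC(C)(C)OC(=O)[CH2:9][N:1]=[C:4]=O` and `[N:3]#[N:7]`. C9-C4 breaks and N1-N3 breaks, while C9-N1 forms, C4-N1 rises to a double bond and N3-N7 rises to a triple bond.

The forecaster reasoned that the loss of dinitrogen and the shift of C9 would be coupled. It concluded that no free nitrene would appear along the way. The barrier should then depend on how well C9 could begin to bridge between C4 and N1 while N1-N3 loosened. The forecaster judged that an alkyl carbon would migrate with modest aptitude. The forecaster thought that the ester group beside C9 would withdraw electrons and disfavour partial positive character on the migrating carbon. It reasoned that this group would bring no acceleration and perhaps a small penalty. The forecaster also argued that breaking N1-N3 would cost real energy before the formation of the products paid it back. The forecaster guessed a figure for the barrier from this balance.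

The geometry of the saddle point was guessed in the same way. N1-N3 was expected to stretch beyond its double-bond length and stop short of rupture. C9-C4 should lengthen substantially as the carbon bridged toward N1. The forecaster reasoned that both bonds would stand partway along their changes. The forecaster argued that the exothermic formation of the products would not pull the saddle point fully early, and it concluded that the transition state would be central.

For the energies of the calculation, barriers are counted from the minimum at the reactant end of the path; unless something else is named they are given in electronic energy, in the gas phase, at ωB97M-V/def2-TZVP//B3LYP-D3(BJ)/def2-SVP. Across the whole step the calculation gives a reaction energy of -55.3 kcal/mol in electronic energy between the minima at the two ends of the path at ωB97M-V/def2-TZVP//B3LYP-D3(BJ)/def2-SVP in the gas phase. For the climb itself, the computed value is a barrier of 28.4 kcal/mol in electronic energy above the minimum at the reactant end of the path at ωB97M-V/def2-TZVP//B3LYP-D3(BJ)/def2-SVP in the gas phase. The blind forecast of 28.0 kcal/mol for the barrier in electronic energy above the minimum at the reactant end of the path at ωB97M-V/def2-TZVP//B3LYP-D3(BJ)/def2-SVP in the gas phase came out 0.4 kcal/mol too low, which counts as a hit.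

The geometry comes next, beginning with the nitrogen chain. The optimised structures have an N1-N3 distance of 1.24 Å at the reactant end of the path and an N1-N3 distance of 1.83 Å at the transition state. The forecast of 1.62 Å for N1-N3 came out 0.21 Å too short. The carbon framework starts with a C9-C4 distance of 1.51 Å at the reactant end of the path and reaches a C9-C4 distance of 1.61 Å at the transition state. The forecast of 1.95 Å for C9-C4 came out 0.34 Å too long. For the new contact, the calculation has a C9-N1 distance of 2.16 Å and a C9-N1 distance of 1.43 Å at the product end of the path.

How far has each bond travelled at the saddle point? Charges are IAO charges and bond orders are Wiberg bond orders in the IAO basis, at B3LYP-D3(BJ)/def2-SVP. The structure carries N1-N3 with a bond order of 0.44 at the transition state, C9-C4 with a bond order of 0.75 and C9-N1 with a bond order of 0.18. Beside these stand C4-N1 with a bond order of 1.45 and N3-N7 with a bond order of 2.89. On the two inner nitrogens, the path opens with a charge of -0.32 e on N1 at the reactant end of the path and moves to a charge of -0.23 e on N1 at the transition state, and it opens with a charge of 0.36 e on N3 at the reactant end of the path and moves to a charge of 0.13 e on N3 at the transition state. Measured as progress, N1-N3 has covered 69% of the way to its product bond order. For the carbon framework, C9-C4 has covered 23% of the way to its product bond order, and C9-N1 has covered 17% of the way to its product bond order. On average the three forming and breaking bonds stand at 36% of their change in bond order, and the structure has a synchronicity of 0.54 at the transition state. N1-N3 is further along than C9-C4 at the transition state, and N1-N3 is further along than C9-N1 at the transition state. As to sequence, along the path N1-N3 changes before C9-N1, and along the path C9-C4 lags behind N1-N3. The path has a single stage. On the look of the saddle point, the blind forecast that the transition state would be central does not hold: this is an early transition state.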